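`[CH2:1]=[O+:5][O-:7].C[C:2](C)=[CH:8]C=O`

Start with the groups at the reacting carbons: two methyl groups sit on C2, a formyl group and a hydrogen on C8, and two hydrogens on C1, all read off `[CH2:1]=[O+:5][O-:7].C[C:2](C)=[CH:8]C=O>>C[C:2]1(C)[O:7][O:5][CH2:1][C@@H:8]1C=O`. The step drawn here, read from left to right, is a 1,3-dipolar cycloaddition of a carbonyl oxide to an alkene. The dipole `[CH2:1]=[O+:5][O-:7]` is a chain of three atoms: C1 is double-bonded to O5, which bears the positive formal charge, and the terminal O7 bears the negative one. Its partner `C[C:2](C)=[CH:8]C=O` is an alkene with a double bond between C8 and C2. The product `C[C:2]1(C)[O:7][O:5][CH2:1][C@@H:8]1C=O` is a five-membered ring with two neighbouring oxygens and carries no formal charges. C1-C8 is a new bond, and O7-C2 is a new bond. C1-O5 drops to a single bond, and C8-C2 drops to a single bond. C8 is drawn as a stereocentre in the product, with one configuration. Each reaction energy is taken between the separate, relaxed molecules of the two sides; electronic energies in the gas phase are used throughout; the two levels differ in how the energy is computed, not in the structures: the geometries are those of B3LYP-D3(BJ)/def2-SVP. For this step the calculation gives a reaction energy of -63.8 kcal/mol at B3LYP-D3(BJ)/def2-SVP and of -57.2 kcal/mol at B3LYP-D3(BJ)/def2-TZVP: the reaction energy shifts by +6.6 kcal/mol. Over 241 counted steps of this class, the same change of level shifts the reaction energy by +7.1 kcal/mol in the median, by +6.5 kcal/mol to +8.1 kcal/mol in eight of ten; this step is among those counted and lies inside that span. For a further step of this class, the reaction energy at B3LYP-D3(BJ)/def2-TZVP is estimated as the one at B3LYP-D3(BJ)/def2-SVP plus 7.1 kcal/mol; 1.0 kcal/mol is the margin, as far as that span reaches from the median; it is the shift's spread that the margin measures: how near either level comes to the true value is another matter. Applied to this step, the rule turns -63.8 kcal/mol into -56.7 kcal/mol (plus 7.1 kcal/mol), where B3LYP-D3(BJ)/def2-TZVP gives -57.2 kcal/mol, 0.5 kcal/mol away, inside the margin. This step's reaction energy is better taken from ωB97M-V/def2-TZVP, which on the same geometries gives -69.8 kcal/mol.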